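`CC(C)Oc1ccc(-[n:3]2[n:7][n:5][c:1](C)[n:6]2)cc1`

Bonds that have to go: C1-N5 and N3-N7, read off `CC(C)Oc1ccc(-[n:3]2[n:7][n:5][c:1](C)[n:6]2)cc1>>CC(C)Oc1ccc([N-:3][N+:6]#[C:1]C)cc1.[N:5]#[N:7]`. The step drawn here, read from left to right, is a loss of dinitrogen from a 2,5-disubstituted tetrazole to a nitrile imine. No bond on the right joins atoms that were unbonded on the left, so no new connection has to be made. C1-N6 and N7-N5 are ring bonds that are already there, and only their drawn order changes.

Reactant, `CC(C)Oc1ccc(-[n:3]2[n:7][n:5][c:1](C)[n:6]2)cc1`: a five-membered ring of four nitrogens and one carbon. Going round it: N3, N7, N5, C1, N6, back to N3. C1 is the ring's one carbon and carries a methyl group. N3 carries a benzene ring, and that ring has an isopropoxy group para to N3. N7, N5 and N6 carry no substituent. The benzene ring, the isopropoxy group and the methyl group are the same on both sides of the arrow.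

Note to self on the ring: between N3 and C1 there are two paths, one through N6 alone and one through N7 and N5. Cutting N3-N7 and C1-N5 removes the second path as one unit and leaves the first as an open chain of N3, N6 and C1. One molecule becomes two.

Products: `[N:5]#[N:7]` is N5 and N7 joined by a triple bond. In `C[C:1]#[N+:6][N-:3]c1ccc(OC(C)C)cc1`, C1-N6 is drawn as a triple bond, N6 bears a formal positive charge, and N3 bears a formal negative charge.

The geometries come from B3LYP-D3(BJ)/def2-SVP; the barriers, electronic energies in the gas phase, count from the minimum at the reactant end of the path. The barrier of this step: 40.1 kcal/mol at B3LYP-D3(BJ)/def2-SVP; 48.0 kcal/mol at ωB97M-V/def2-TZVP; the move, +7.9 kcal/mol. Eight of ten of the 55 steps of its class computed alike show a move between +7.3 kcal/mol and +7.9 kcal/mol, with a median of +7.6 kcal/mol: this step lies at the upper edge of that span. The barrier at B3LYP-D3(BJ)/def2-SVP with the class's median added came within 0.3 kcal/mol of the barrier at ωB97M-V/def2-TZVP in eight of ten or more of these steps: allow for as much on a next step of the class. This step's own sum, 47.7 kcal/mol, misses its barrier at ωB97M-V/def2-TZVP by 0.3 kcal/mol: within the allowance; with nothing added the two barriers lie 7.9 kcal/mol apart; this step is one of the 55 steps counted.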